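Student: Where along its path does the saddle point of this step lie, and where does that put it among the steps of its class?

Tutor: Begin at the reactant end of the path, before any bond has started to change, and keep both ends of the reaction in view: `Clc1cccc([CH2:9][C:8][Cl:4])c1>>Clc1cccc(/[CH:9]=[CH:8]\[Cl:4])c1`.

The step drawn here, read from left to right, is a 1,2-shift of hydrogen in a singlet carbene.

The reactant is `[Cl:4][C:8][CH2:9]c1cccc(Cl)c1`. Read its chain from the chlorine end. Cl4 is bonded to C8, and C8 has one other neighbour, C9. Those two bonds are all that C8 carries as drawn, and this two-bonded carbon is the carbene centre. C9 is a methylene carbon: it bears two hydrogens, one of them H9, and its other two bonds go to C8 and to a benzene ring. That six-membered ring bears a second chlorine atom, meta to the ring carbon that holds C9. The reacting atoms therefore carry this much: on C8, the chlorine Cl4; on C9, a second hydrogen and the chlorinated aryl ring.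

Now go to the other end, `[Cl:4]/[CH:8]=[CH:9]\c1cccc(Cl)c1`, and compare it atom by atom. C8 bears Cl4, the former H9 and C9. C9 bears C8, the aryl ring and the one hydrogen left to it. H9 is the atom that moves, from one carbon to its neighbour. The H9-C9 bond breaks. The H9-C8 bond forms. The C9-C8 bond rises to a double bond, and the product is an alkene with Cl4 on one of its carbons and the aryl ring on the other. Cl4 remains on C8, drawn with a single bond at both ends of the path, and the ring remains on C9. Nothing leaves the molecule and nothing joins it: reactant and product hold the same atoms.

Between these two ends lies the saddle point, where H9 is partly bonded to both C8 and C9. How far have the H9-C8 and H9-C9 bonds come there, and how does this step stand beside the others of its class?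

Energies are electronic, at B3LYP-D3(BJ)/def2-SVP in the gas phase, counted from the minimum at the reactant end of the path; how far a bond has come means the share made of its change in Wiberg bond order between the path's two ends. The step has a barrier of 9.9 kcal/mol and a reaction energy of -64.2 kcal/mol. The saddle point in numbers: H9-C8 1.39 Å (bond order 0.38) and H9-C9 1.26 Å (bond order 0.52). 39%: so far, on the mean, the two forming and breaking bonds have come at the saddle point; over 74 steps of the class, computed alike, the median is 48%, and the middle eight tenths run from 38% to 52%: this step lies at the lower edge of that span, within a point of its end. Cut in two at their median reaction energy, -53.6 kcal/mol, these steps part so: the more downhill half has its saddle points at a median of 44%, the other half at 51%: in this class the bonds have come less far at the saddle points of the more downhill steps; this step is of the more downhill half. Its class beside two others computed alike, in the order of their median reaction energies; each gives that median and the median of how far the bonds have come at the saddle points: this step's class, 74 steps: -53.6 kcal/mol, 48%; a selenoxide syn elimination, 35 steps: -6.7 kcal/mol, 46%; a 1,5-shift of an acyl group between the two oxygens of an enol ester of a 1,3-dicarbonyl compound, 175 steps: +0.3 kcal/mol, 50%. Eight of ten or more of the steps of this step's class keep within 10 points of its median; allow for as much on a next step of the class; less far the more downhill that next step is.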